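`Fc1ccccc1[C:6]#[N+:4][S-:7].c1coc([C:9]#[CH:3])c1`

Which bonds have to be made between C6, C9, S7 and C3, and which bonds change their order, in `Fc1ccccc1[C:6]#[N+:4][S-:7].c1coc([C:9]#[CH:3])c1>>Fc1ccccc1-[c:6]1[n:4][s:7][cH:3][c:9]1-c1ccco1`?

The step drawn here, read from left to right, is a 1,3-dipolar cycloaddition of a nitrile sulfide to an alkyne.

Two bonds form: C6-C9 and S7-C3. The bonds C6-N4 and C9-C3 are each drawn triple in the reactants and stand as ring bonds in the product. No bond breaks as drawn.

What does the nitrile sulfide bring to these bonds? Its carbon, C6, carries a benzene ring, and a fluorine atom sits on the ring carbon adjacent to the point of attachment. C6 is triply bonded to N4, which has a formal positive charge. N4 is singly bonded to S7, the terminal atom of the chain, which has a formal negative charge.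

What does the alkyne bring? It is a terminal alkyne. The end carbon, C3, bears one hydrogen. The inner carbon, C9, bears a furan ring, attached through the ring carbon next to the ring oxygen.

Which ends meet? The carbon end of the nitrile sulfide, C6, meets C9, the alkyne carbon with the furan ring. The sulfur end, S7, meets C3, the alkyne carbon with the hydrogen. Neither the benzene ring nor the furan ring has a bond among those that change.

What is new in the product? It holds a five-membered isothiazole ring, neutral as drawn, with the fluorinated benzene ring on C6, the furan ring on the neighbouring C9 and one hydrogen on C3.

The geometries come from B3LYP-D3(BJ)/def2-SVP; the barriers, electronic energies in the gas phase, count from the separated molecules.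

5.8 kcal/mol at B3LYP-D3(BJ)/def2-SVP, 8.8 kcal/mol at B3LYP-D3(BJ)/def2-TZVP: this step's barrier moves by +3.0 kcal/mol between the two.

For that change the class's median is +2.4 kcal/mol over 298 steps computed alike; eight of ten lie between +1.8 kcal/mol and +3.4 kcal/mol; this step lies inside that span.

For a next step of this class computed alike: add the class's median to the barrier at B3LYP-D3(BJ)/def2-SVP and allow for 1.0 kcal/mol: so near the sum came to the barrier at B3LYP-D3(BJ)/def2-TZVP in eight of ten or more of these steps.

This step's own sum, 8.2 kcal/mol, misses its barrier at B3LYP-D3(BJ)/def2-TZVP by 0.6 kcal/mol: within the allowance.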